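Of the bonds to be made and broken in `O=[C:5]=[CH:9]/[CH:3]=[CH:6]\[CH:8]=[CH:4]\Oc1ccccc1>>O=[C:5]1[CH:9]=[CH:3][CH:6]=[CH:8][C@H:4]1Oc1ccccc1`, one is made outright, C5-C4, and none is severed: the other five bonds that take part change their order. The step drawn here, read from left to right, is a six-electron ring closure of a dienylketene to a cyclohexa-2,4-dienone.

The reactant `O=[C:5]=[CH:9]/[CH:3]=[CH:6]\[CH:8]=[CH:4]\Oc1ccccc1` is an open chain of six carbon atoms, in the order C5, C9, C3, C6, C8, C4. C5 is the central carbon of the ketene unit: it carries a doubly bonded oxygen, is doubly bonded to C9, and bears no hydrogen. C9 bears one hydrogen and is singly bonded to C3. C3 and C6 each bear one hydrogen and share a double bond, drawn cis, with C9 and C8 on the same side of it. A single bond links C6 to C8. C8 and C4 each bear one hydrogen and share the other carbon-carbon double bond of the chain, drawn trans, with C6 and the oxygen of the substituent on opposite sides. That substituent, a phenoxy group, stands on C4, the far end of the chain from the ketene.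

C5-C4 forms and joins the two ends of the chain. Along the chain, C5-C9 drops to a single bond, C9-C3 rises to a double bond, C3-C6 drops to a single bond, C6-C8 rises to a double bond, and C8-C4 drops to a single bond. No hydrogen changes its atom. What is new in the product `O=[C:5]1[CH:9]=[CH:3][CH:6]=[CH:8][C@H:4]1Oc1ccccc1` is a six-membered carbon ring: C5 is now a ring ketone carbon, and C4 a saturated ring carbon bearing hydrogen and the phenoxy group, a stereocentre drawn with one configuration.

B3LYP-D3(BJ)/def2-SVP for energies, geometries and harmonic frequencies alike, an ideal gas at 298.15 K and 1 atm; in this class one molecule passes through the saddle point, and barriers count from the reactant at its lowest located minimum. From electronic to Gibbs free energy a barrier adds three changes: zero-point energy, thermal enthalpy, and entropy times minus the temperature. The barrier goes from 12.4 kcal/mol in electronic energy to 13.7 kcal/mol in free energy: by +1.3 kcal/mol. The entropy term alone comes to +2.3 kcal/mol: a single molecule keeps its translation and nearly all its rotation on the way to the saddle point. In the 66 reactions counted for this class the median correction is +1.3 kcal/mol, four in five from +0.7 kcal/mol to +2.1 kcal/mol; here it lies inside that range. Among these reactions a correction of +1.3 kcal/mol brought the electronic barrier to the one in free energy, within a margin of 0.8 kcal/mol, in at least four cases in five. Here: 12.4 kcal/mol plus 1.3 kcal/mol makes 13.7 kcal/mol, against 13.7 kcal/mol computed: 0.0 kcal/mol apart, inside the margin.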